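`C[Si](C)(C)C[C:7]1=[CH:8][C@H:9](C)[N:2]=[N:5][CH2:3]1`

Take nothing on trust, and begin with the drawing. The ring of the reactant is six-membered. C9 carries a methyl group and one hydrogen, C3 is a bare methylene, and C8 bears one hydrogen. The trimethylsilylmethyl group sits on C7, which is doubly bonded to C8. C9 is bonded to N2, C3 is bonded to N5, and N2 is doubly bonded to N5. Drawn in full, the step is `C[Si](C)(C)C[C:7]1=[CH:8][C@H:9](C)[N:2]=[N:5][CH2:3]1>>C[Si](C)(C)C[C:7](/[CH:8]=[CH:9]/C)=[CH2:3].[N:5]#[N:2]`.

As drawn, from left to right, this step is a retro-Diels-Alder loss of dinitrogen from a 3,6-dihydropyridazine to a diene.

C9-N2 and C3-N5 break, and N2 and N5 leave as dinitrogen. C8-C7 drops to a single bond, while C9-C8 and C7-C3 rise to double bonds.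

The forecaster reasoned that everything would pass through a single cyclic transition state, so the path should run in one stage. The forecaster thought that the driving force of making a nitrogen triple bond and a conjugated diene would put that transition state early. The forecaster expected allylic stabilisation at C3 and C9 to help keep the barrier in check. The forecaster reasoned that C9 should support partial positive or radical character better than C3, and that C9-N2 should therefore stretch ahead of C3-N5.

What follows is electronic energy at B3LYP-D3(BJ)/def2-SVP in the gas phase wherever nothing else is named, with each barrier counted from the minimum at the reactant end of the path. Bond orders are Wiberg bond orders in the IAO basis.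

What do C9-N2 and C3-N5 look like on the climb? 3% into the stretch of the path in which the bonds change, the electronic energy at B3LYP-D3(BJ)/def2-SVP in the gas phase stands at 3.0 kcal/mol above the minimum at the reactant end of the path; C9-N2 is 1.61 Å long (bond order 0.85), C3-N5 is 1.57 Å long (0.89).

Where on the path does the saddle point lie? The transition state comes at 28% of the stretch of the path in which the bonds change. The blind forecast that the transition state would be early holds: judged by how far the bond changes have come, the transition state is early.

How high is that saddle point? The calculation gives a barrier of 9.4 kcal/mol in electronic energy above the minimum at the reactant end of the path at B3LYP-D3(BJ)/def2-SVP in the gas phase. A second level of theory gives a barrier of 12.9 kcal/mol in electronic energy above the minimum at the reactant end of the path at ωB97M-V/def2-TZVP//B3LYP-D3(BJ)/def2-SVP in the gas phase. The blind forecast of 28.0 kcal/mol for the barrier in electronic energy above the minimum at the reactant end of the path at B3LYP-D3(BJ)/def2-SVP in the gas phase came out 18.6 kcal/mol too high.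

In what sequence do C9-N2 and C3-N5 change? The blind forecast that C9-N2 would change before C3-N5 along the path does not hold: along the path C9-N2 and C3-N5 change together. And how do these two bonds compare at the saddle point itself? At the transition state, C9-N2 and C3-N5 are about equally far along.

As for the shape of the path, the blind forecast that the path would run in one stage holds: the path runs in one stage.

What remains of C9-N2 and C3-N5 further along? 76% into the stretch of the path in which the bonds change, the electronic energy at B3LYP-D3(BJ)/def2-SVP in the gas phase stands at 12.6 kcal/mol below the minimum at the reactant end of the path; C9-N2 is 2.30 Å long (bond order 0.10), C3-N5 is 2.32 Å long (0.11). At 76% of that stretch the path is not yet at its end: the energy there lies 17.8 kcal/mol above the minimum at the product end of the path. For the step, the calculation finds a reaction energy of -30.4 kcal/mol in electronic energy between the minima at the two ends of the path at B3LYP-D3(BJ)/def2-SVP in the gas phase.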